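`CC(C)/[CH:4]=[S+:2]/[O-:8].FC(F)(F)[C:9]#[CH:6]>>CC(C)[C@H:4]1[S:2][O:8][C:9](C(F)(F)F)=[CH:6]1`

`Cc1ccc(/[CH:4]=[S+:2]/[O-:8])cc1.FC(F)(F)[C:9]#[CH:6]>>Cc1ccc([C@@H:4]2[S:2][O:8][C:9](C(F)(F)F)=[CH:6]2)cc1`

One class holds both reactions shown: taken from left to right as drawn, either one is a 1,3-dipolar cycloaddition of a sulfine (a thiocarbonyl oxide) to an alkyne.

The same alkyne stands on the left-hand side of both reactions: C6 is its terminal carbon, bearing hydrogen, and C9 bears the trifluoromethyl group. Beside it stands a sulfine in each case, with C4 double-bonded to S2 and S2 bonded to O8, a formal plus charge on S2 and a formal minus charge on O8. The right-hand side of each reaction is one molecule, a ring of five atoms in the sequence C4, S2, O8, C9, C6, closed by a bond from C6 to C4, with no formal charges. Two bonds form, the same two in both members: C4-C6 joins the sulfine carbon to the terminal alkyne carbon, and O8-C9 joins the sulfine oxygen to the carbon bearing the trifluoromethyl group. C4-S2 drops to a single bond. C6-C9 drops to a double bond, the one double bond of the ring. No pair of atoms bonded on the left-hand side stands apart on the right-hand side. The one group changed sits on C4. In the isopropyl member, C4 bears an isopropyl group through that group's central carbon; in the 4-methylphenyl member, it bears a phenyl ring through the ring carbon opposite the methyl. The changed group stands directly on an atom whose bonds change: on the left-hand side at the double-bonded carbon of the sulfine, on the right-hand side at the ring carbon bonded to S2 and C6.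

Two reaction energies within 1.0 kcal/mol of each other are too close to call; otherwise the more negative one is named as the lower; the structures of reactants and products were optimised once, at B3LYP-D3(BJ)/def2-SVP, and both levels use them; one definition serves both members: right-hand side less left-hand side, taken between the separate, relaxed molecules of the two sides; what is compared throughout is the electronic reaction energy in the gas phase.

At B3LYP-D3(BJ)/def2-SVP, -70.5 kcal/mol is computed as the reaction energy of the isopropyl member, -65.4 kcal/mol as that of the 4-methylphenyl member: a difference of 5.1 kcal/mol, and the isopropyl member lies lower.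

At B3LYP-D3(BJ)/def2-TZVP the reaction energy of the isopropyl member is -50.7 kcal/mol and that of the 4-methylphenyl member -47.3 kcal/mol: a difference of 3.4 kcal/mol, and the isopropyl member lies lower.

Subtracting the isopropyl member's reaction energy from the 4-methylphenyl member's gives the energy of a formal exchange: the 4-methylphenyl member's reaction forwards, the isopropyl member's backwards.

Putting B3LYP-D3(BJ)/def2-TZVP in place of B3LYP-D3(BJ)/def2-SVP shifts the isopropyl member's reaction energy by +19.8 kcal/mol and the 4-methylphenyl member's by +18.1 kcal/mol; with its sign, the difference is +5.1 kcal/mol before and +3.4 kcal/mol after the change, 1.7 kcal/mol apart.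

Within the class (566 counted pairs from 461 reactions), the median sizes are 18.9 kcal/mol for the shift of a reaction energy and 0.6 kcal/mol for the change of a difference; in eight pairs out of ten the change stays at 1.3 kcal/mol or less; 435 pairs can be ranked at B3LYP-D3(BJ)/def2-SVP, and at B3LYP-D3(BJ)/def2-TZVP the ranking is unchanged in 389, reversed in none and lost, as too close, in 46; this pair was itself counted.

Given a further pair from this class, the difference at B3LYP-D3(BJ)/def2-SVP serves as the estimate at B3LYP-D3(BJ)/def2-TZVP, to within 1.3 kcal/mol eight times out of ten; of the 435 ranked pairs the ranking survives in 389; one reaction energy alone shifts by 18.9 kcal/mol in the median, at least double the 0.6 kcal/mol of a difference; the 1.3 kcal/mol reflects how the differences scatter, not how accurate either level is.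

Held against that rule, this pair's difference changes by 1.7 kcal/mol, outside the rule's 1.3 kcal/mol; at B3LYP-D3(BJ)/def2-SVP as at B3LYP-D3(BJ)/def2-TZVP, the lower reaction energy belongs to the isopropyl member.

How often such an estimate holds was counted on some computed cases of the class; for further cases it may hold less often.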